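`CC(=O)OC[C:10](=[C:9]=[O:6])[C:2](C)=[O:3].[CH:5]#[CH:4]`

The ketene carbon C9 is bonded to C10 and doubly bonded to O6. C10 carries a methylene group bearing an acetate ester, and it also carries C2. C2 holds a methyl group and the ketone oxygen O3. The partner is acetylene, with one hydrogen on each of C4 and C5. The step as drawn is `CC(=O)OC[C:10](=[C:9]=[O:6])[C:2](C)=[O:3].[CH:5]#[CH:4]>>CC(=O)OC[c:10]1[c:9](=[O:6])[cH:4][cH:5][o:3][c:2]1C`. The new bonds are O3-C5 and C9-C4. C2-C10 rises to a double bond, O3-C2 drops to a single bond, C10-C9 drops to a single bond, and C4-C5 drops to a double bond. The step drawn here, read from left to right, is a [4+2] cycloaddition of an alpha-oxoketene with an alkyne to a 4H-pyran-4-one.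

The forecaster reasoned that C9 would be attacked in the plane of its cumulated system and that O3 would attack with its lone pair. Little twisting should then be needed, which would pull the barrier below that of an all-carbon cycloaddition. Acetylene was expected to be a poor partner, with a strong pi bond and no activating substituent. The forecaster argued that two pi bonds would be traded for two sigma bonds. It reasoned that consuming an alkyne to make a ring should release energy, and that the conjugated product ring should add to it.

Turning to the calculation, energies are given in electronic energy at ωB97M-V/def2-TZVP//B3LYP-D3(BJ)/def2-SVP in the gas phase, unless something else is named, and a barrier is counted from the separated molecules. The calculation finds a barrier of 23.7 kcal/mol in electronic energy above the separated molecules at ωB97M-V/def2-TZVP//B3LYP-D3(BJ)/def2-SVP in the gas phase. On the height of this saddle point, the blind forecast of 26.0 kcal/mol for the barrier in electronic energy above the separated molecules at ωB97M-V/def2-TZVP//B3LYP-D3(BJ)/def2-SVP in the gas phase was 2.3 kcal/mol too high.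

Zero-point energy is the vibrational energy that a molecule keeps even in its lowest vibrational state. Including that term, the step has a barrier of 24.7 kcal/mol in electronic energy with zero-point energy above the separated molecules at ωB97M-V/def2-TZVP//B3LYP-D3(BJ)/def2-SVP in the gas phase. The next kind of energy brings a barrier of 23.7 kcal/mol in enthalpy above the separated molecules at ωB97M-V/def2-TZVP//B3LYP-D3(BJ)/def2-SVP in the gas phase. Thermal terms then bring a barrier of 35.7 kcal/mol in free energy (harmonic, 1 atm) above the separated molecules at ωB97M-V/def2-TZVP//B3LYP-D3(BJ)/def2-SVP in the gas phase. The treatment of the low modes gives a barrier of 35.5 kcal/mol in free energy (low modes after Grimme, 1 atm) above the separated molecules at ωB97M-V/def2-TZVP//B3LYP-D3(BJ)/def2-SVP in the gas phase. The change of standard state leads to a barrier of 33.8 kcal/mol in free energy (harmonic, 1 M) above the separated molecules at ωB97M-V/def2-TZVP//B3LYP-D3(BJ)/def2-SVP in the gas phase.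

The same structures can also be read with other functionals and basis sets. On the geometries optimised at B3LYP-D3(BJ)/def2-SVP, the saddle point's and those of the minima on both sides, the barrier in electronic energy above the separated molecules in the gas phase comes to 16.9 kcal/mol at B3LYP-D3(BJ)/def2-SVP, 20.3 kcal/mol at M06-2X/6-31G(d), 21.1 kcal/mol at ωB97X-D/def2-SVP, 24.6 kcal/mol at ωB97X-D/def2-TZVP and 23.7 kcal/mol at ωB97M-V/def2-TZVP.

Continuum solvent comes last. For the polar medium, going from the gas phase to the SMD (solvation model based on density) continuum model of acetonitrile at B3LYP-D3(BJ)/def2-SVP, in electronic energy, raises the barrier, counted from the separated molecules, by 2.2 kcal/mol. For the other medium, going from the gas phase to the SMD (solvation model based on density) continuum model of toluene at B3LYP-D3(BJ)/def2-SVP, in electronic energy, raises the barrier, counted from the separated molecules, by 1.1 kcal/mol.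

The step closes with a -51.9 kcal/mol reaction energy in electronic energy between the minima at the two ends of the path at ωB97M-V/def2-TZVP//B3LYP-D3(BJ)/def2-SVP in the gas phase. The blind forecast of -58.0 kcal/mol for the reaction energy in electronic energy between the separate, relaxed molecules of the two sides at ωB97M-V/def2-TZVP//B3LYP-D3(BJ)/def2-SVP in the gas phase was 0.4 kcal/mol too low, which counts as a hit.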